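Both paths start from the same pair of molecules, the azide `COC(=O)[N:5]=[N+:6]=[N-:8]` and the enone `CCC(=O)/[CH:9]=[CH:7]/C`, and both end in a ring of five atoms built from N5, N6, N8, C7 and C9. The azide offers two nitrogen ends: N5 carries the methoxycarbonyl group and N8 is the terminal nitrogen, with N6 between them. The enone offers two carbon ends: C9 carries the propanoyl group, C7 carries the methyl group, and the two groups stand trans across the double bond as drawn. On either path the double bond between C7 and C9 drops to a single bond, N5-N6 drops to a single bond, and two new bonds form, each from a nitrogen end to a carbon end.

The paths part over which end meets which. The propanoyl-bearing carbon at substituted nitrogen path is drawn `COC(=O)[N:5]=[N+:6]=[N-:8].CCC(=O)/[CH:9]=[CH:7]/C>>CCC(=O)[C@@H:9]1[N:5](C(=O)OC)[N:6]=[N:8][C@H:7]1C`: N5-C9 and N8-C7 form in the same step, and the product is `CCC(=O)[C@H:9]1[C@H:7](C)[N:8]=[N:6][N:5]1C(=O)OC`, with the propanoyl-bearing carbon bonded to N5. The propanoyl-bearing carbon at terminal nitrogen path is drawn `COC(=O)[N:5]=[N+:6]=[N-:8].CCC(=O)/[CH:9]=[CH:7]/C>>CCC(=O)[C@H:9]1[N:8]=[N:6][N:5](C(=O)OC)[C@@H:7]1C`: N5-C7 and N8-C9 form in the same step, and the product is `CCC(=O)[C@H:9]1[N:8]=[N:6][N:5](C(=O)OC)[C@@H:7]1C`, with the propanoyl-bearing carbon bonded to N8 and the methyl-bearing carbon bonded to N5. Both products hold the same atoms in the same kind of ring; only the placing of the two carbons against the two nitrogens tells them apart.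

Three things stay open at this fork. How high does each saddle point stand? How evenly do the two new bonds of each path share the change at that point? And how does the charge fall on the two carbons of the enone?

At each saddle point the reacting atoms form a ring of five atoms, and each is s-cis: the non-reacting carbonyl group on C9 has its oxygen on the same side of its bond to C9 as the double bond between C7 and C9. Charges are IAO charges and bond orders are Wiberg bond orders in the IAO basis, at B3LYP-D3(BJ)/def2-SVP. Both saddle points can be placed along their paths, and the transition state is early in both paths. Several features of the two can then be laid side by side, and for three of them the two paths are about the same in the mean share of their change in bond order that the two forming bonds have made, the charge on N5 and the charge on N8, all at the transition state. What remains is where the paths part.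

Now the heights. Energies are given in electronic energy at ωB97M-V/def2-TZVP//B3LYP-D3(BJ)/def2-SVP in the gas phase and a barrier is counted from the separated molecules, unless something else is named. Set side by side, the two saddle points give a direct comparison: going from the propanoyl-bearing carbon at substituted nitrogen path to the propanoyl-bearing carbon at terminal nitrogen path lowers the barrier in electronic energy above the separated molecules at ωB97M-V/def2-TZVP//B3LYP-D3(BJ)/def2-SVP in the gas phase by 2.7 kcal/mol, from 20.3 kcal/mol to 17.6 kcal/mol. The propanoyl-bearing carbon at terminal nitrogen path is favoured over the propanoyl-bearing carbon at substituted nitrogen path, of the paths computed.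

With the barriers in place, the saddle points can be read for what sets them apart. How evenly the two forming bonds of each path share the change is what the synchronicity puts a number on: the synchronicity at the transition state of the propanoyl-bearing carbon at substituted nitrogen path, 0.85, is smaller than that at the transition state of the propanoyl-bearing carbon at terminal nitrogen path, 0.94. Bond by bond, at the transition state of the propanoyl-bearing carbon at terminal nitrogen path, N5-C7 and N8-C9 are about equally far along.

The enone carbons come next. C9 is the carbon meeting N5 on the one path and the carbon meeting N8 on the other, and C7 takes the remaining nitrogen in each case. At the saddle point of the path in which C9 meets N5, the calculation has -0.13 e on C9 at the transition state of the propanoyl-bearing carbon at substituted nitrogen path beside -0.09 e on C7. Where C9 meets N8, the optimised structure has -0.23 e on C9 at the transition state of the propanoyl-bearing carbon at terminal nitrogen path beside -0.02 e on C7.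

Where do the two products stand against each other? The reaction energy in electronic energy between the separate, relaxed molecules of the two sides at ωB97M-V/def2-TZVP//B3LYP-D3(BJ)/def2-SVP in the gas phase on the propanoyl-bearing carbon at substituted nitrogen path, -30.0 kcal/mol, and that on the propanoyl-bearing carbon at terminal nitrogen path, -29.9 kcal/mol, are about the same. One further pair of barriers belongs beside those already given: the barrier in electronic energy above the separated molecules at B3LYP-D3(BJ)/def2-SVP in the gas phase on the propanoyl-bearing carbon at substituted nitrogen path, 12.6 kcal/mol, is higher than that on the propanoyl-bearing carbon at terminal nitrogen path, 10.6 kcal/mol.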